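The drawing of the step tells which groups sit on or next to the reacting atoms: `CC[N+:7](=[CH2:9])[O-:1].C[N:2]=[CH2:8]>>CC[N:7]1[CH2:9][N:2](C)[CH2:8][O:1]1`

As drawn, from left to right, this step is a 1,3-dipolar cycloaddition of a nitrone to an imine.

What sits at the three atoms of the dipole? The nitrone `[CH2:9]=[N+:7]([O-:1])CC` has an ethyl group on its middle atom N7, which carries a positive formal charge. One end is O1, with a negative formal charge; the other is C9, a methylene end joined to N7 by a double bond.

What sits at the two atoms of the other partner? The imine `[CH2:8]=[N:2]C` has a methyl group on N2 and a methylene end, C8, joined to N2 by a double bond.

Which bonds are new on the product side? C9-N2 forms, and O1-C8 forms.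

Which bonds are gone? No bond is cut outright: C9-N7 drops to a single bond, and N2-C8 drops to a single bond.

What is the product? It is `CC[N:7]1[CH2:9][N:2](C)[CH2:8][O:1]1`, one uncharged molecule with a ring of five atoms: N7, C9, N2, C8 and O1.

A reaction energy here is the product side's energy less the reactant side's, taken between the separate, relaxed molecules of the two sides; in this class two molecules become one; everything here is at B3LYP-D3(BJ)/def2-SVP in the gas phase, the geometries and harmonic frequencies too; each species counts as an ideal gas at 1 atm, 298.15 K.

This step's reaction energy is -23.0 kcal/mol in electronic energy and -5.8 kcal/mol in free energy: a correction of +17.2 kcal/mol.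

+13.8 kcal/mol is the entropy term by itself: two freely moving molecules have become one, which trades translation and rotation for vibration; the rest of the correction, +3.4 kcal/mol, is zero-point energy and thermal enthalpy.

Leaving the class aside and counting all 22,021 computed steps in which two molecules become one, none larger than 28 non-hydrogen atoms, the corrections have their median at +18.1 kcal/mol; +16.1 kcal/mol to +19.7 kcal/mol holds four in five; for a similar step of a class not counted here: add 18.1 kcal/mol to its electronic reaction energy; margin 2.0 kcal/mol. That count is mostly of cycloadditions, though, and a whole class of any kind can lie outside its margin, often at about 15 kcal/mol.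

Narrowed to this class (73 counted steps) the median correction is +17.6 kcal/mol and four in five fall between +17.0 kcal/mol and +18.6 kcal/mol; this step's own correction lies inside that range.

On a further step of the class the estimate of the reaction energy in free energy is its electronic reaction energy plus 17.6 kcal/mol, give or take 1.0 kcal/mol, as far as that range reaches from the median; neither margin says how accurate a reaction energy is at this level: each measures the spread of the correction.

For this step the coarser estimate is -4.9 kcal/mol, the computed value -5.8 kcal/mol: 0.9 kcal/mol away, inside the coarser rule's margin of 2.0 kcal/mol.

The class's rule on this step: -23.0 kcal/mol plus 17.6 kcal/mol gives -5.4 kcal/mol, 0.4 kcal/mol from the computed -5.8 kcal/mol, inside the class's margin of 1.0 kcal/mol; the nearer estimate is the class's.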